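`C[C@@H:9]1[C:3](=[O:7])[CH2:6][CH:8]=[C:4]1C(=O)C(F)(F)F>>C/[CH:9]=[C:4](\C(=O)C(F)(F)F)[CH:8]=[CH2:6].[C-:3]#[O+:7]`

`C[C@H:9]1[C:3](=[O:7])[CH2:6][CH:8]=[C:4]1c1ccc(Cl)cc1>>C/[CH:9]=[C:4](\c1ccc(Cl)cc1)[CH:8]=[CH2:6].[C-:3]#[O+:7]`

Read from left to right, both reactions drawn here are of one class: each is a cheletropic loss of carbon monoxide from a cyclic ketone to a diene.

Both reactants share one framework, a five-membered cyclic ketone. Its ring runs from C3 through C6, C8, C4 and C9 and back to C3. C3 is the carbonyl carbon, double-bonded to O7 and flanked by the methylene carbon C6 and by C9, which carries a methyl group and a hydrogen. C8 and C4 are joined by the ring's carbon-carbon double bond. In both reactions C9-C3 and C6-C3 break, the ring opens, and C3 leaves with O7. No new bond forms. C3-O7 rises to the triple bond of carbon monoxide. Among the four carbons left behind, C9-C4 rises to a double bond, C8-C6 rises to a double bond, and C4-C8 drops to a single bond. The one group that is changed sits on C4. The trifluoroacetyl member has a trifluoroacetyl group there, bound through its carbonyl carbon; the 4-chlorophenyl member has a benzene ring with chlorine para to the bond to C4. C4 belongs to neither breaking bond: it is an atom of the ring double bond, next to C9, one end of C9-C3. The products are carbon monoxide and an open-chain diene with the carbon chain C6, C8, C4, C9, the methyl group on C9 and the changed group on C4.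

A gap is called only where it is larger than 1.0 kcal/mol; every barrier below is an electronic energy in the gas phase; both members' barriers are counted from the reactant at its lowest located minimum; both levels are asked on one set of geometries, optimised at B3LYP-D3(BJ)/def2-SVP.

For the trifluoroacetyl member the barrier at B3LYP-D3(BJ)/def2-SVP is 51.5 kcal/mol, for the 4-chlorophenyl member it is 53.6 kcal/mol: the trifluoroacetyl member has the lower one, by 2.1 kcal/mol.

At ωB97M-V/def2-TZVP the calculation gives 54.0 kcal/mol for the trifluoroacetyl member and 55.6 kcal/mol for the 4-chlorophenyl member, a gap of 1.6 kcal/mol with the trifluoroacetyl member as the lower.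

From B3LYP-D3(BJ)/def2-SVP to ωB97M-V/def2-TZVP the trifluoroacetyl member's barrier moves by +2.5 kcal/mol and the 4-chlorophenyl member's by +2.0 kcal/mol: the gap (the 4-chlorophenyl member's barrier less the trifluoroacetyl member's) goes from +2.1 kcal/mol to +1.6 kcal/mol and so moves by 0.5 kcal/mol.

Across 320 counted pairs of 264 reactions in this class, by size, the median move is 2.5 kcal/mol for a barrier and 0.4 kcal/mol for a gap, and eight gaps of ten move by 0.8 kcal/mol or less; where the gap is called at B3LYP-D3(BJ)/def2-SVP, in 131 pairs, the order holds at ωB97M-V/def2-TZVP in 107, turns in none and is too close to call in 24; this pair is one of those counted.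

Where a further pair of the class comes in, what the gap is at B3LYP-D3(BJ)/def2-SVP serves as the estimate at ωB97M-V/def2-TZVP, and 0.8 kcal/mol is what eight of ten keep within; against a gap's 0.4 kcal/mol, a barrier's own median move is 2.5 kcal/mol: twice as much or more; none of these numbers says how accurate either level is.

With 0.5 kcal/mol, the move of this pair's gap lies within the 0.8 kcal/mol that eight of ten keep; the order of the two holds, with the trifluoroacetyl member the lower at B3LYP-D3(BJ)/def2-SVP as at ωB97M-V/def2-TZVP.

How often such an estimate holds was counted on some computed cases of the class; for further cases it may hold less often.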